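A: Here is the step: `c12c(oc3c1c(=O)oc1cc(O)ccc31)ccc1OC[N:7](C3CC3)Cc12.[CH2:3](C=C)[Br:9]>>C=C[CH2:3][N@@+:7]1(C2CC2)COc2ccc3oc4c5ccc(O)cc5oc(=O)c4c3c2C1.[Br-:9]`. N7-C3 forms and C3-Br9 breaks, and those are the only two bonds that change.

B: What kind of step is that, as drawn?

A: What happens here is a substitution of halide by a tertiary amine.

B: What sits on the reacting atoms?

A: N7 carries a cyclopropyl group and two methylene carbons, and both of those carbons belong to its ring. One of them is bonded to a ring oxygen, the other to a carbon of the fused ring system. C3 is a methylene carbon that bears bromine and a vinyl group.

B: And the drawn products?

A: In the cation, N7 has four bonds to carbon and a formal positive charge. Br9 appears as bromide. The hydroxyl group and the carbonyl group of the substrate stand unchanged in the product.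

B: So everything open concerns the two bonds at C3. How long is C3-Br9 in the reactant, and how long are both bonds at the saddle point?

A: The calculation finds C3-Br9 at 1.96 Å at the reactant end of the path, and beside it stands 1.92 Å for N7-C3 and 2.62 Å for C3-Br9 in the transition state.

B: What about the new bond on the product side?

A: The geometry gives N7-C3 of length 1.53 Å at the product end of the path. For what comes next, GFN2-xTB yielded the Wiberg bond orders and the charges.

B: Then what are the two bond orders at the transition state?

A: The calculation returns an N7-C3 bond order of 0.39 in the transition structure, beside a C3-Br9 bond order of 0.40.

B: Which partner gives electrons?

A: The substrate has given up charge at the transition state, and the allyl bromide has taken up charge at the transition state.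

B: How high is the step?

A: For that height, note that counting starts at the isolated molecules, in gas-phase electronic energy, where nothing else is named. The geometries and energies were obtained with a neural network potential, OrbMol v2. The step carries a 21.4 kcal/mol barrier. The path was traced from one initial conformer. The potential stands in for ωB97M-V in def2-TZVPD.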